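The first reaction is `N#[C:3][C:6](=O)[N:8]=[C:7]=[N:1][CH3:2]>>N#[C:3]/[N:1]=[C:7](\[N:8]=[C:6]=O)[CH3:2]`, and the second reaction is `[H]/N=C(\C[CH:9]=O)[C:5](O)=[O:11]>>[H]/N=C1\C[C:9](=O)[O:11][CH:5]1O`. I read any drawing the same way: what goes in, what gets cut, what gets joined, and what stands at the end that was absent at the start. Both of these are isomerisations on the page, one molecule in and one molecule of the same atoms out, with no reagent drawn.

Take the first reaction. What goes in is a short open chain with three working groups strung along it. A methyl group, C2, sits on N1. N1, C7 and N8 make up a carbodiimide, two double bonds in a row around C7. N8 carries C6, an acyl carbon with its carbonyl oxygen. C6 also holds a cyano group through C3, so that end of the chain is an acyl cyanide. The three hydrogens all belong to the methyl group, and they travel with it untouched. Two bonds form and two break. C2-N1 breaks and C2-C7 forms: the methyl group leaves nitrogen and lands on the central carbon of the carbodiimide. C6-C3 breaks and N1-C3 forms: the cyano group leaves the carbonyl carbon and lands on the nitrogen that gave up its methyl group. The double bonds around N8 shift in the same step. C7-N8 drops to a single bond, and C6-N8 rises to a double bond. N1 and C7 are joined by a double bond on both sides of the drawing. At the end there is an isocyanate, with N8, C6 and the oxygen in a row. C7 now carries the methyl group, N8 and N1, and N1 carries the cyano group. The carbodiimide and the acyl cyanide are gone, and there is no ring on either side of the arrow. Four bonds made or cut, all between heavy atoms: that is the first reaction as a chemist draws it. The level is ωB97M-V/def2-TZVP on geometries from B3LYP-D3(BJ)/def2-SVP in the gas phase throughout; each barrier is counted from the minimum at the reactant end of the path. Temperature 298.15 K; zero-point and thermal terms from a frequency calculation at B3LYP-D3(BJ)/def2-SVP. From electronic energy to free energy, the first reaction's barrier in kcal/mol reads 65.2 (electronic energy), 63.4 (zero-point energy added), 62.6 (enthalpy), 65.4 (free energy, harmonic, 1 atm), 64.6 (free energy, low modes after Grimme, 1 M).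

The second reaction starts from another kind of chain. At its centre stands an imine carbon, with a hydrogen on the imine nitrogen. One arm of that carbon is a carboxylic acid: C5 is the acid carbon, O11 its carbonyl oxygen, and a hydroxyl group sits beside O11 on C5. The other arm is a methylene group leading to an aldehyde, whose carbon C9 bears its own oxygen and the hydrogen H9. Two bonds form and one breaks. C9-H9 breaks and C5-H9 forms: the aldehyde hydrogen crosses over to the acid carbon. C9-O11 forms: the acid's carbonyl oxygen joins the aldehyde carbon. C5-O11 drops to a single bond. A ring of five atoms now stands, made of C5, O11, C9, the methylene carbon and the imine carbon. C9 has kept its own oxygen and is now the carbonyl carbon of a lactone. C5 is a ring carbon with the hydroxyl group and the former H9 on it. The imine stays, now on the ring, while the aldehyde and the acid are gone. The barrier of the second reaction, kind by kind, in kcal/mol: 65.6 (electronic energy), 62.6 (with zero-point energy), 62.0 (enthalpy), 64.2 (free energy, harmonic, 1 atm), 63.6 (free energy, low modes after Grimme, 1 M).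

Each drawing has one molecule on the left of the arrow and one on the right. From 1 atm to 1 M neither free-energy barrier moves: in each reaction one species becomes one saddle point. The low modes' treatment after Grimme moves the first reaction's barrier by -0.8 and the second's by -0.6 kcal/mol in the last step, apart from the standard state.

Now the drawings next to each other. In size they are alike: eight heavy atoms in each molecule. The mix of those atoms is not: the first reaction runs on three nitrogens and one oxygen, the second reaction on one nitrogen and three oxygens. The first reaction keeps a cyano triple bond from start to end and moves cumulated double bonds along the chain; the second reaction has neither feature. Both molecules on the left are open chains, and only the second reaction closes a ring. In the first reaction two whole groups travel, each from one atom to another, while in the second reaction one hydrogen travels and one oxygen makes a new bond to carbon. The bonds to hydrogen can be counted off the drawings. The first reaction has three, all on the methyl group. The second reaction has five: one on the imine nitrogen, two on the methylene carbon, one on the aldehyde carbon and one on the acid hydroxyl. Laid side by side, in the second reaction a hydrogen is among the atoms whose bonds form or break, in the first reaction none is; both start from one molecule and end as one; the two are paired because their electronic barriers lie within 5.0 kcal/mol, their heavy atoms within three, they share no molecule and are not of one class. The two barriers lie within 1.0 kcal/mol of each other at both ends of the series, in electronic energy and in free energy (low modes after Grimme, 1 M). Step by step, the first reaction's barrier less the second's changes by +1.2 with zero-point energy, by -0.2 on the way to enthalpy, by +0.6 on the way to free energy and by -0.2 kcal/mol in the last step: together +1.4 kcal/mol, from -0.4 kcal/mol in electronic energy to +1.0 kcal/mol in free energy (low modes after Grimme, 1 M); a plus raises the first reaction's barrier against the second's. Of the four steps zero-point energy moves the gap most; among pairs of this kind (a hydrogen at the changing bonds in one reaction alone; both from one molecule to one) drawn as this one is, computed alike, in which one step leads at all, it is that step in 74 of every 100. With zero-point energy the second reaction's barrier changes by -3.0 and the first reaction's by -1.8 kcal/mol: the lower step, by 1.2 kcal/mol, is the second reaction's. The bond that breaks at a hydrogen in the second reaction is C9-H9, which sits on the aldehyde carbon at the open end of the side chain. In the calculation, above 2,500 cm-1 the first reaction has three modes in the reactant and three at the saddle point, the second five and four; in both the first count equals the number of bonds to hydrogen atoms; in the second reaction one bond to hydrogen breaks, C9-H9, and one such mode is missing at the saddle point; in the first reaction none breaks and none is missing. For the three methyl hydrogens of the first reaction and the five hydrogens of the second reaction, of the two zero-point steps the modes above 2,500 cm-1 give +0.2 in the first reaction and -4.1 kcal/mol in the second, 4.3 kcal/mol apart, the lower in the second reaction; all other modes together give -2.0 in the first and +1.1 kcal/mol in the second. The second reaction carries H9 among its changing bonds, and the zero-point step is the lower where a hydrogen is among the atoms whose bonds form or break, as in 79 of 100 pairs of this kind; here every pair of the kind is counted, whichever step leads, and only the two zero-point steps are compared. In the second reaction one stretch of a bond to hydrogen, a mode above 2,500 cm-1, is there in the reactant and not at the saddle point: that of the bond that breaks; its zero-point energy comes off the barrier; of the 4.3 kcal/mol that the modes above 2,500 cm-1 put between the two zero-point steps, all other modes together take back 3.1 kcal/mol.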